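`CC(=O)O[c:4]1nc[cH:5][n:7][n:8]1.COB(OC)[C:1]#[CH:3]`

The first molecule has a six-membered ring that holds three nitrogen atoms. An acetoxy group stands on C4 of that ring. C4 is bonded to N8, N8 to N7, and N7 to C5, which carries a hydrogen. An unlabelled ring nitrogen and an unlabelled ring carbon complete the ring between C4 and C5. In the alkyne, C1 carries the dimethoxyboryl group and C3 carries a hydrogen. The reaction as drawn is `CC(=O)O[c:4]1nc[cH:5][n:7][n:8]1.COB(OC)[C:1]#[CH:3]>>COB(OC)[c:1]1[cH:5]cn[c:4](OC(C)=O)[cH:3]1.[N:7]#[N:8]`.

Two bonds form, C4-C3 and C5-C1, and two break, C4-N8 and N7-C5. C3 and C4 are the atoms of one new bond, so the alkyne carbon with the hydrogen meets the ring carbon with the acetoxy group. C1 and C5 are the atoms of the other, so the alkyne carbon with boron meets the ring carbon that carries a hydrogen. N7 and N8 leave as dinitrogen. C1 and C3, joined by a triple bond in the alkyne, both enter a new ring, with boron on C1 and the acetoxy group on C4. The drawn pyridine has a six-membered ring with one nitrogen atom.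

As drawn, from left to right, this step is a Diels-Alder reaction of a triazine or pyridazine with an alkyne in which dinitrogen leaves in the same kinetic step. From the saddle point the path followed at this level leads down to the aromatic ring and dinitrogen and passes the bicyclic adduct's geometry without stopping at a minimum.

The drawings leave open where the transition state lies on the path, how high it stands, and in what sequence the four bonds change. Unless something else is named, barriers are counted from the complex of the two partners and given in electronic energy, in the gas phase, at B3LYP-D3(BJ)/def2-SVP; the bond orders are of Wiberg's kind, in the IAO basis.

Where does the transition state lie? 17% of the stretch of the path in which the bonds change lies before the transition state. Look at C4 and C5 in the computed path: at 17% of the stretch of the path in which the bonds change, the electronic energy at B3LYP-D3(BJ)/def2-SVP in the gas phase is 27.3 kcal/mol above the complex of the two partners, with C4-C3 at 2.06 Å (bond order 0.40), C5-C1 at 2.22 Å (0.32), C4-N8 at 1.39 Å (1.18), N7-C5 at 1.38 Å (1.26).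

How high is the barrier? The calculation gives a 27.3 kcal/mol barrier in electronic energy above the complex of the two partners at B3LYP-D3(BJ)/def2-SVP in the gas phase. Beside it stands a 28.6 kcal/mol barrier in electronic energy above the complex of the two partners at ωB97M-V/def2-TZVP//B3LYP-D3(BJ)/def2-SVP in the gas phase.

What share of the bond change has been made at the transition state? The four forming and breaking bonds have made 21% of their change in bond order at the transition state, on average: by that measure (under 40% early, over 60% late) it is early; where it lies on the way, in per cent of the stretch, is another measure.

Do the bonds change together or one after the other? Along the path C4-N8 lags behind C4-C3, and along the path N7-C5 lags behind C5-C1. Along the path C4-N8 and N7-C5 change together. The path runs in two stages through a single transition state, with no minimum between them. For the two new bonds, C4-C3 reaches half of its change at 26% of the stretch of the path in which the bonds change, and C5-C1 reaches half of its change at 32% of that stretch. For the two bonds of the old ring, C4-N8 reaches half of its change at 67% of that stretch, and N7-C5 reaches half of its change at 68% of that stretch.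

Now turn to C4-N8 and N7-C5 in the computed path: at 98% of the stretch of the path in which the bonds change, the electronic energy at B3LYP-D3(BJ)/def2-SVP in the gas phase is 51.1 kcal/mol below the complex of the two partners, with C4-C3 at 1.42 Å (bond order 1.29), C5-C1 at 1.42 Å (1.31), C4-N8 at 2.26 Å (0.09), N7-C5 at 2.30 Å (0.10). The point at 98% of that stretch is not the path's end: its energy stands 36.5 kcal/mol above the minimum at the product end of the path. The whole step comes with a -87.6 kcal/mol reaction energy in electronic energy between the minima at the two ends of the path at B3LYP-D3(BJ)/def2-SVP in the gas phase.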